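In `C=[CH2:5].[H]/N=[C:7](/C)[OH:4]>>[H]/N=[C:7](/C)[CH:5]=C.[OH2:4]`, the carbon C7 bears a methyl group and a doubly bonded nitrogen that carries one hydrogen, and its third neighbour is the hydroxyl oxygen O4, while C5 is a methylene end of a carbon-carbon double bond and holds H5 with one further hydrogen. A carbon-carbon bond forms, a hydrogen-oxygen bond forms, a carbon-hydrogen bond breaks and a carbon-oxygen bond breaks: this step and the other members of its class, steps that start from two molecules, taken from a public data set and computed anew, share this pattern of bonds. In the steps of one class the same bonds change and the same ones share an atom; the members have at most 10 non-hydrogen atoms. The two starting molecules are ethene, which supplies C5 and H5, and acetimidic acid, which supplies C7 and O4. Both carbons that meet are doubly bonded as drawn, C5 to the other methylene carbon and C7 to nitrogen. O4 is a neutral hydroxyl oxygen with one hydrogen of its own, and no formal charge stands on any atom of either molecule. C5-H5 breaks and O4-H5 forms, which carries H5 from carbon to oxygen. C7-O4 breaks and C7-C5 forms, in the same step. At the saddle point C5, H5, O4 and C7 form a ring of four atoms. New in the products are a vinyl group on C7, which now bears carbon where it bore oxygen, and a molecule of water, in which O4 holds the former H5 beside its own hydrogen. Gas phase, electronic energies, barriers from the separated molecules; the geometries come from B3LYP-D3(BJ)/def2-SVP. 75.7 kcal/mol at B3LYP-D3(BJ)/def2-SVP, 82.1 kcal/mol at ωB97M-V/def2-TZVP: this step's barrier moves by +6.4 kcal/mol between the two. The 72 steps of its class computed alike show +6.3 kcal/mol in the median for that change, eight of ten between +4.5 kcal/mol and +8.4 kcal/mol: this step lies inside that span. The barrier at ωB97M-V/def2-TZVP of a next step computed alike is estimated by its barrier at B3LYP-D3(BJ)/def2-SVP with the class's median added, give or take 2.1 kcal/mol: the sum lay that near in eight of ten or more of the steps counted. With nothing added this step's barriers at B3LYP-D3(BJ)/def2-SVP and at ωB97M-V/def2-TZVP lie 6.4 kcal/mol apart; the sum with the median, 82.0 kcal/mol, is 0.1 kcal/mol off, within the allowance. This step belongs to the 72 steps counted.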